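Let us put the drawing on the board: `c1ccc([N-:2][N+:5]#[CH:7])cc1.C[C:4](CO)=[CH2:6]>>C[C@@:4]1(CO)[CH:7]=[N:5][N:2](c2ccccc2)[CH2:6]1`. On one side stands `[CH:7]#[N+:5][N-:2]c1ccccc1`, where N2 carries the phenyl ring and C7 carries one hydrogen. In the alkene `C[C:4](CO)=[CH2:6]`, C6 is a bare methylene end, and C4 bears a methyl group and a hydroxymethyl group. The other member is the same reaction with `[CH2:6]=[C:4](C)C`, where C4 bears two methyl groups.

We can read off what must happen. C7-C4 forms and N2-C6 forms, and these two new bonds close a five-membered ring. C4-C6 drops to a single bond, and N5-C7 drops from a triple to a double bond. The one change is a hydroxymethyl group in place of a methyl group, and it sits on C4, an atom that gains a bond. Its oxygen stands on the carbon attached to C4.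

What should that do? The forecaster reasoned that the hydroxymethyl group would be a little larger than methyl and slightly withdrawing through its oxygen. It expected a small upward nudge to the barrier from that. The forecaster argued that the hydroxyl hydrogen could reach toward N2 as the ring closes. That contact should stabilise the hydroxymethyl transition state by enough to outweigh those penalties. The methyl member would have no such contact available. The forecaster concluded that the hydroxymethyl member would have the lower barrier, and it guessed a definite gap in that direction.

Here the level is ωB97M-V/def2-TZVP//B3LYP-D3(BJ)/def2-SVP in the gas phase, energies are told in electronic energy and a barrier is measured from the separated molecules, save where something else is named. Taking the direction of the effect, the blind forecast that the hydroxymethyl member would have the lower barrier holds: the barrier in electronic energy above the separated molecules at ωB97M-V/def2-TZVP//B3LYP-D3(BJ)/def2-SVP in the gas phase for the methyl member, 10.4 kcal/mol, is higher than that for the hydroxymethyl member, 8.8 kcal/mol. The blind forecast of 2.0 kcal/mol for the gap by which the hydroxymethyl member would lie below the other, both barriers taken in electronic energy above the separated molecules at ωB97M-V/def2-TZVP//B3LYP-D3(BJ)/def2-SVP in the gas phase, came out 0.4 kcal/mol too large, which counts as a hit. In the calculation, the barrier in electronic energy above the separated molecules at ωB97M-V/def2-TZVP//B3LYP-D3(BJ)/def2-SVP in the gas phase of the hydroxymethyl member lies 1.6 kcal/mol below that of the methyl member.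

Now we turn to the two transition states and look at each in turn. Here the bond orders are of Wiberg's kind, in the IAO basis and the charges are IAO charges, at B3LYP-D3(BJ)/def2-SVP. The transition state is early in both members.

The group we changed stands on C4. The atom to ask about next is C4 itself, at one end of the forming C7-C4. On that atom, the charge on C4 at the transition state of the hydroxymethyl member, 0.00 e, is more negative than that at the transition state of the methyl member, 0.03 e.

We go on to the two forming bonds, C7-C4 and N2-C6, and to the atoms C7, N2 and C6. The two members are about the same in the mean share of their change in bond order that the two forming bonds have made, the charge on C7, the charge on N2, the charge on C6 and the synchronicity, all at the transition state.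

Now the end of the step, the rings `C[C@@]1(CO)C=NN(c2ccccc2)C1` and `CC1(C)C=NN(c2ccccc2)C1`. The reaction energy in electronic energy between the separate, relaxed molecules of the two sides at ωB97M-V/def2-TZVP//B3LYP-D3(BJ)/def2-SVP in the gas phase for the hydroxymethyl member, -68.5 kcal/mol, is lower than that for the methyl member, -66.8 kcal/mol.

One further pair of barriers closes our board: the barrier in electronic energy above the separated molecules at B3LYP-D3(BJ)/def2-SVP in the gas phase for the methyl member, 6.6 kcal/mol, is higher than that for the hydroxymethyl member, 5.4 kcal/mol.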